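`[H]/[N:8]=[C:5]1/CCC(C)/[C:3](=[N:2]/[H])[O:1]1`

Look at the ring of atoms in which the bonds change: H2, N2, C3, O1, C5 and N8, six atoms that close into a ring at the saddle point. Where do they sit in the starting material? In `[H]/[N:8]=[C:5]1/CCC(C)/[C:3](=[N:2]/[H])[O:1]1` the oxygen O1 links two carbon atoms, C3 and C5, and each of these carries an imine nitrogen with its own hydrogen. H2 stands on N2. In the product `CC(CC[C:5]([NH2:8])=[O:1])[C:3]#[N:2]` you find it on N8.

What has to happen in between? Read it off the drawn structures. N2-H2 breaks and N8-H2 forms. C3-O1 breaks, and with it the drawn heterocycle opens to a chain. C3-N2 rises to a triple bond, which gives you the cyano group. C5-O1 rises to a double bond and C5-N8 drops to a single bond, which gives you the primary amide at the other end of the chain. All of this belongs to the same step.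

Now the questions you want answered. How high is the climb to this saddle point? And how does the number differ once the same structures are evaluated at another level? A convention comes before any energy: barriers are counted from the minimum at the reactant end of the path; unless something else is named they are given in electronic energy, in the gas phase, at B3LYP-D3(BJ)/def2-SVP.

At the geometry's own level you get a 54.8 kcal/mol barrier in electronic energy above the minimum at the reactant end of the path at B3LYP-D3(BJ)/def2-SVP in the gas phase. What lies at the far end of the path? There the calculation finds a -10.2 kcal/mol reaction energy in electronic energy between the minima at the two ends of the path at B3LYP-D3(BJ)/def2-SVP in the gas phase.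

Take the next level as a single point on the optimised structures. It yields a 55.9 kcal/mol barrier in electronic energy above the minimum at the reactant end of the path at M06-2X/def2-TZVP//B3LYP-D3(BJ)/def2-SVP in the gas phase. As for the shift, set against B3LYP-D3(BJ)/def2-SVP, M06-2X/def2-TZVP//B3LYP-D3(BJ)/def2-SVP raises the barrier, counted from the minimum at the reactant end of the path, by 1.1 kcal/mol, both in electronic energy in the gas phase. For the reaction energy you read a -13.1 kcal/mol reaction energy in electronic energy between the minima at the two ends of the path at M06-2X/def2-TZVP//B3LYP-D3(BJ)/def2-SVP in the gas phase.

And the third level? Here the step has a 54.5 kcal/mol barrier in electronic energy above the minimum at the reactant end of the path at ωB97M-V/def2-TZVP//B3LYP-D3(BJ)/def2-SVP in the gas phase, and beside it stands a -12.6 kcal/mol reaction energy in electronic energy between the minima at the two ends of the path at ωB97M-V/def2-TZVP//B3LYP-D3(BJ)/def2-SVP in the gas phase. Set against B3LYP-D3(BJ)/def2-SVP, ωB97M-V/def2-TZVP//B3LYP-D3(BJ)/def2-SVP moves the barrier, counted from the minimum at the reactant end of the path, by 0.3 kcal/mol, which counts as about the same, both in electronic energy in the gas phase.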